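Take the reactant of the chloro member, `O=[N+]([O-])c1ccc([C:10]2=[CH:7][C@H:11]3[O:5][C:9](=O)[C@:2]2(Cl)[CH:8]=[CH:1]3)cc1`, and find the halogen. It sits on C2, a bridgehead joined to the carbonyl carbon C9, to C8, and to C10, which carries the nitrophenyl group. The other bridgehead, C11, holds the ring oxygen O5. What happens to this cage? Here is the reaction as drawn: `O=[N+]([O-])c1ccc([C:10]2=[CH:7][C@H:11]3[O:5][C:9](=O)[C@:2]2(Cl)[CH:8]=[CH:1]3)cc1>>O=[C:9]=[O:5].O=[N+]([O-])c1ccc(-[c:10]2[c:2](Cl)[cH:8][cH:1][cH:11][cH:7]2)cc1`. Two bonds break, C2-C9 and C11-O5. Carbon dioxide leaves, and what stays behind is a six-membered ring with the halogen and the nitrophenyl group on neighbouring carbons.

Now make the one change. Fluorine replaces chlorine on C2, which gives `O=C1O[C@H]2C=C[C@]1(F)C(c1ccc([N+](=O)[O-])cc1)=C2`. That puts the new group directly on an atom that loses a bond.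

What should the swap do? The forecaster expected two effects to push toward the chloro member. First, the larger chlorine should have more to give back as C2-C9 lengthens and C2 flattens. The forecaster reasoned that chlorine would support a partly unbound, flattening C2 better than fluorine. Fluorine should also make the departing carbonyl fragment less willing to leave. The forecaster expected the chloro member to have the lower barrier, and it guessed a figure for the gap.

Unless something else is named, an energy here is an electronic energy at ωB97M-V/def2-TZVP on geometries from B3LYP-D3(BJ)/def2-SVP in the gas phase, and a barrier is counted from the reactant at its lowest located minimum. The blind forecast that the chloro member would have the lower barrier holds: the barrier in electronic energy above the reactant at its lowest located minimum at ωB97M-V/def2-TZVP//B3LYP-D3(BJ)/def2-SVP in the gas phase for the chloro member, 17.7 kcal/mol, is lower than that for the fluoro member, 18.9 kcal/mol. Between the two members, the barrier in electronic energy above the reactant at its lowest located minimum at ωB97M-V/def2-TZVP//B3LYP-D3(BJ)/def2-SVP in the gas phase of the fluoro member lies 1.2 kcal/mol above that of the chloro member. And the size of that gap? The blind forecast of 1.5 kcal/mol for the gap by which the chloro member would lie below the other, both barriers taken in electronic energy above the reactant at its lowest located minimum at ωB97M-V/def2-TZVP//B3LYP-D3(BJ)/def2-SVP in the gas phase, came out 0.3 kcal/mol too large, which counts as a hit.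

Now you look inside each transition state. The bond orders are of Wiberg's kind, in the IAO basis and the charges are IAO charges, at B3LYP-D3(BJ)/def2-SVP. Begin with the two breaking bonds in the chloro member: at the transition state of the chloro member, C2-C9 is less advanced than C11-O5. Then you read the same pair in the other member: at the transition state of the fluoro member, C11-O5 is further along than C2-C9. How do the two members compare, bond by bond and atom by atom? The two members are about the same in the share of its change in bond order that C2-C9 has made, the share of its change in bond order that C11-O5 has made, the charge on C11, the charge on O5 and the charge on C9, all at the transition state. Where on the path do these saddle points stand? The transition state is early in both members.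

Which atom remains to look at? The one that carries the halogen. The charge on C2 at the transition state of the chloro member, -0.05 e, is more negative than that at the transition state of the fluoro member, 0.23 e.

Where does the step end? The reaction energy in electronic energy between the separate, relaxed molecules of the two sides at ωB97M-V/def2-TZVP//B3LYP-D3(BJ)/def2-SVP in the gas phase for the chloro member, -48.2 kcal/mol, and that for the fluoro member, -47.5 kcal/mol, are about the same.

Finally, turn to the method that supplied the geometries. There the calculation finds a 13.0 kcal/mol barrier in electronic energy above the reactant at its lowest located minimum at B3LYP-D3(BJ)/def2-SVP in the gas phase for the chloro member, and beside it stands a 14.0 kcal/mol barrier in electronic energy above the reactant at its lowest located minimum at B3LYP-D3(BJ)/def2-SVP in the gas phase for the fluoro member.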